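`CCC/[C:8](C)=[S+:9]/[O-:1].FC(F)[C:6]#[CH:5]`

This pair isolates one position in an otherwise fixed reaction. Both reactions join the same alkyne, `[CH:5]#[C:6]C(F)F`, in which C5 carries hydrogen and C6 carries the difluoromethyl group. The other partner has C8 doubly bonded to S9, which bears a positive formal charge, and S9 is bonded to O1, which bears a negative one. C8 also carries a methyl group and a further group, and that further group is the single change: a propyl chain in `CCC/[C:8](C)=[S+:9]/[O-:1]`, a dioxolanyl ring in `C/[C:8](=[S+:9]\[O-:1])C1OCCO1`. C8-C5 and O1-C6 form, closing the five-membered ring of the product. The varied group therefore sits directly on an atom that gains a bond.

The forecaster reasoned that the difluoromethyl group would leave the alkyne electron-poor, and that electron density on C8 should lower the barrier. The forecaster expected the propyl chain to donate electron density to C8 and to turn away from the alkyne without much cost. The forecaster expected the ring oxygens of the dioxolanyl group to pull electron density from C8, and it reasoned that branching at the point of attachment would hinder the approach of C5. The forecaster concluded that the propyl member would have the lower barrier, and it guessed a size for the gap.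

What follows is electronic energy at ωB97M-V/def2-TZVP on geometries from B3LYP-D3(BJ)/def2-SVP in the gas phase wherever nothing else is named, with each barrier counted from the separated molecules. The blind forecast that the propyl member would have the lower barrier does not hold: the barrier in electronic energy above the separated molecules at ωB97M-V/def2-TZVP//B3LYP-D3(BJ)/def2-SVP in the gas phase for the propyl member, 21.5 kcal/mol, is higher than that for the 1,3-dioxolan-2-yl member, 20.2 kcal/mol. On the size of the gap, the blind forecast of 1.8 kcal/mol for the gap by which the propyl member would lie below the other, both barriers taken in electronic energy above the separated molecules at ωB97M-V/def2-TZVP//B3LYP-D3(BJ)/def2-SVP in the gas phase, came out 3.1 kcal/mol too large. Across the pair, the barrier in electronic energy above the separated molecules at ωB97M-V/def2-TZVP//B3LYP-D3(BJ)/def2-SVP in the gas phase of the propyl member lies 1.3 kcal/mol above that of the 1,3-dioxolan-2-yl member.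

The varied group stands on C8, and the bond to ask about next is C8-C5, which forms at that very atom. The bond orders are of Wiberg's kind, in the IAO basis, at B3LYP-D3(BJ)/def2-SVP. The two members are about the same in the C8-C5 distance, the mean share of their change in bond order that the two forming bonds have made and the synchronicity, all at the transition state. The optimised structures have C8-C5 at 2.20 Å and O1-C6 at 2.18 Å at the transition state of the propyl member, and C8-C5 at 2.19 Å and O1-C6 at 2.14 Å at the transition state of the 1,3-dioxolan-2-yl member. At the other end of the forming ring, O1-C6 closes onto the alkyne carbon that bears the difluoromethyl group. O1-C6 at the transition state of the propyl member, 2.18 Å, is longer than that bond at the transition state of the 1,3-dioxolan-2-yl member, 2.14 Å. As for the position of the saddle point along the path, the transition state is early in both members.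

The step ends in the ring closed by C8-C5 and O1-C6. The reaction energy in electronic energy between the separate, relaxed molecules of the two sides at ωB97M-V/def2-TZVP//B3LYP-D3(BJ)/def2-SVP in the gas phase for the 1,3-dioxolan-2-yl member, -56.2 kcal/mol, is lower than that for the propyl member, -51.8 kcal/mol. One further pair of barriers remains, taken with the method that supplied the geometries. The barrier in electronic energy above the separated molecules at B3LYP-D3(BJ)/def2-SVP in the gas phase for the 1,3-dioxolan-2-yl member, 10.0 kcal/mol, is lower than that for the propyl member, 12.2 kcal/mol.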